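Question: describe how the reaction `C[N@@H+:9](c1ccc(Br)cc1)[BH3-:5].[CH2:3]=[O:2]>>C[N:9](c1ccc(Br)cc1)[BH2:5].[CH3:3][OH:2]` runs from its reactant end to its product end, giving the position of its transition state and the way its bonds change.

Answer: start at the reactant end, with the two molecules as drawn. One partner is `C[N@@H+:9](c1ccc(Br)cc1)[BH3-:5]`. Its nitrogen N9 carries a methyl group, a benzene ring with a bromine atom para to N9, the hydrogen H9 and the boron B5, and the drawing gives N9 a formal plus charge and B5 a formal minus charge. B5 carries three hydrogens, and one of them is named H5. The other partner is `[CH2:3]=[O:2]`, with a double bond between C3 and O2. As drawn, from left to right, this step is a transfer of two hydrogens from an amine borane to a carbonyl group.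

On the right-hand side stand `[BH2:5][N:9](C)c1ccc(Br)cc1` and `[CH3:3][OH:2]`. Comparing the two sides, H9 has moved from N9 to O2, and H5 has moved from B5 to C3. Two bonds form, H9-O2 and H5-C3, and two break, H9-N9 and B5-H5. C3-O2 drops to a single bond. The formal charges on N9 and B5 are gone on the right-hand side.

The setting, unless another is named: electronic energy, B3LYP-D3(BJ)/def2-SVP, the gas phase, with a barrier measured from the complex of the two partners. Bond orders are Wiberg bond orders in the IAO basis and charges are IAO charges.

Where does the transition state lie? The transition state comes at 41% of the stretch of the path in which the bonds change. The atoms to watch there are H9, between N9 and O2, and H5, between B5 and C3. At 41% of the stretch of the path in which the bonds change, the electronic energy at B3LYP-D3(BJ)/def2-SVP in the gas phase is 8.0 kcal/mol above the complex of the two partners, with H9-O2 at 1.40 Å (bond order 0.26), H5-C3 at 1.40 Å (0.42), H9-N9 at 1.12 Å (0.62), B5-H5 at 1.37 Å (0.53). The calculation puts the climb to this saddle point at a barrier of 8.0 kcal/mol at B3LYP-D3(BJ)/def2-SVP in the gas phase, in electronic energy, above the complex of the two partners. Beside it stands a barrier of 12.7 kcal/mol at ωB97M-V/def2-TZVP//B3LYP-D3(BJ)/def2-SVP in the gas phase, in electronic energy, above the complex of the two partners.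

How far have the four forming and breaking bonds come at the transition state? Early or late is judged here by the bond orders: on average the four forming and breaking bonds have come 35% of their way at the transition state (early under 40%, late over 60%), which makes it early; the place on the way, in per cent of the stretch, is a second measure.

The path has a single stage. Do the two bonds at H9 change together or one after the other? Along the path H9-O2 and H9-N9 change together. Which of the two new bonds has come further at the transition state? At the transition state, H9-O2 is less advanced than H5-C3. And how do the two bonds at H5 stand to each other there? B5-H5 and H5-C3 are about equally far along at the transition state.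

The next atoms to look at are O2 and C3, the two atoms that receive H9 and H5. At 99% of the stretch of the path in which the bonds change, the electronic energy at B3LYP-D3(BJ)/def2-SVP in the gas phase is 16.2 kcal/mol below the complex of the two partners, with H9-O2 at 0.97 Å (bond order 0.81), H5-C3 at 1.11 Å (0.92), H9-N9 at 1.89 Å (0.06), B5-H5 at 2.09 Å (0.04). At 99% of that stretch the path is not yet at its end: the energy there lies 6.2 kcal/mol above the minimum at the product end of the path. In the calculation, the step has a reaction energy of -22.4 kcal/mol at B3LYP-D3(BJ)/def2-SVP in the gas phase, in electronic energy, between the minima at the two ends of the path.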